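Which bonds have to be made in `C=C[N:6]=[N+:2]=[N-:4].CC(C)[C:9](C)=[CH2:3]>>C=C[N:6]1[N:2]=[N:4][C@@:9](C)(C(C)C)[CH2:3]1`? Two of them form, N6-C3 and N4-C9, and the ring they close holds five atoms: N6, N2, N4, C9 and C3. C3-C9 drops to a single bond, and N6-N2 drops to a single bond too. The step drawn here, read from left to right, is a 1,3-dipolar cycloaddition of an azide to an alkene.

A sceptic wants some things settled before accepting any figure for this step. How high is the saddle point? In which kind of energy is that height given? From which starting point is it counted? A convention comes before any answer: unless something else is named, an energy here is an electronic energy at ωB97M-V/def2-TZVP on geometries from B3LYP-D3(BJ)/def2-SVP in the gas phase and a barrier is counted from the separated molecules. On that footing the calculation gives a barrier of 21.1 kcal/mol above the separated molecules, in electronic energy at ωB97M-V/def2-TZVP//B3LYP-D3(BJ)/def2-SVP in the gas phase.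

A bare electronic energy leaves the vibrations of the nuclei out of the count. Zero-point energy is the energy of vibration that a molecule keeps even in its lowest quantum level. With that term included, the step has a barrier of 22.1 kcal/mol above the separated molecules, in electronic energy with zero-point energy at ωB97M-V/def2-TZVP//B3LYP-D3(BJ)/def2-SVP in the gas phase. What does enthalpy do to the count? The barrier, counted from the separated molecules, moves by 0.5 kcal/mol when enthalpy takes the place of electronic energy at B3LYP-D3(BJ)/def2-SVP in the gas phase: the two values count as about the same.

Free energy is the next thing to ask about. Here the step carries a barrier of 35.0 kcal/mol above the separated molecules, in free energy (harmonic, 1 atm) at ωB97M-V/def2-TZVP//B3LYP-D3(BJ)/def2-SVP in the gas phase. Does the handling of the low modes matter? Treated the other way, the saddle point carries a barrier of 35.5 kcal/mol above the separated molecules, in free energy (low modes after Grimme, 1 atm) at ωB97M-V/def2-TZVP//B3LYP-D3(BJ)/def2-SVP in the gas phase. And what of the standard state? One answer is a barrier of 33.1 kcal/mol above the separated molecules, in free energy (harmonic, 1 M) at ωB97M-V/def2-TZVP//B3LYP-D3(BJ)/def2-SVP in the gas phase. Its counterpart for the low-mode treatment is a barrier of 33.6 kcal/mol above the separated molecules, in free energy (low modes after Grimme, 1 M) at ωB97M-V/def2-TZVP//B3LYP-D3(BJ)/def2-SVP in the gas phase.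

Does the height change with the starting point of the count? The same saddle point then stands at a barrier of 24.7 kcal/mol above the complex of the two partners, in electronic energy at ωB97M-V/def2-TZVP//B3LYP-D3(BJ)/def2-SVP in the gas phase. In free energy, the complex gives a barrier of 26.9 kcal/mol above the complex of the two partners, in free energy (low modes after Grimme, 1 atm) at ωB97M-V/def2-TZVP//B3LYP-D3(BJ)/def2-SVP in the gas phase. How far apart do the two zeros lie on the geometry method itself? Counted from the complex of the two partners the barrier in electronic energy at B3LYP-D3(BJ)/def2-SVP in the gas phase is 4.9 kcal/mol higher than counted from the separated molecules. Keep basis-set superposition in mind: with a double-zeta basis, partners that sit close use each other's basis functions, so the complex and the saddle point both come out a few kcal/mol too low relative to the separated molecules.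

One question remains: where does the step lead? The path has a -28.0 kcal/mol reaction energy between the minima at the two ends of the path, in electronic energy at ωB97M-V/def2-TZVP//B3LYP-D3(BJ)/def2-SVP in the gas phase. The geometry method gives a -24.2 kcal/mol reaction energy between the minima at the two ends of the path, in electronic energy at B3LYP-D3(BJ)/def2-SVP in the gas phase.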